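A: The forecaster saw the drawn structures, the list of bonds that change, the method and the medium. It saw no energy, no distance and no bond order.

B: Then start from the drawing. What is there to read?

A: The reactant is `[H]/N=[C:3](/N)[NH:2][CH2:9][N:6](C)C`. The methylene carbon C9 sits between N2 and the dimethylamino nitrogen N6, and N2 is attached to the guanidine carbon C3. On the way to `[NH:2]=[CH2:9]` and `[H]/N=[C:3](/N)[N:6](C)C`, N6-C3 forms, N2-C3 breaks and C9-N6 breaks. N2, C3, N6 and C9 close a ring of four atoms at the transition state. No hydrogen moves.

B: How did the forecaster get from that to a barrier?

A: The forecaster reasoned that a nitrogen shifting across a four-atom ring would normally be costly. It reasoned that the lone pairs should ease the cost, since N6 could begin to bond to C3 while the pair on N2 built the new double bond to C9. The forecaster thought the carbon between two nitrogens would be readily cleaved. The barrier was therefore expected to lie below that of a plain hydrocarbon shift, yet it was expected above that of an ordinary addition.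

B: And the geometry?

A: Both N6-C3 and C9-N6 were expected to be partial and strongly stretched. The forecaster argued that C9-N6 should be the longer one, because it thought the cleavage would be easy and would run ahead. The forecaster judged that the overall energy change would be limited, so it expected a transition state near the middle of the path.

B: Now the optimised saddle point. What does the forming bond look like?

A: The calculation finds N6-C3 measuring 1.63 Å at the transition state. The forecast of 1.95 Å for N6-C3 is 0.32 Å longer than the calculated value.

B: And the bond from the methylene carbon to the amine?

A: It starts as C9-N6 measuring 1.44 Å at the reactant end of the path, and the saddle point has C9-N6 measuring 1.60 Å at the transition state. For this distance, the forecast of 2.05 Å for C9-N6 is 0.45 Å longer than the calculated value.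

B: That leaves N2-C3.

A: C9-N6 at the transition state, 1.60 Å, is shorter than N2-C3, 2.11 Å.

B: How far have the bonds come in bond order?

A: A convention to begin with: bond orders are Wiberg bond orders in the IAO basis and charges are IAO charges, at B3LYP-D3(BJ)/def2-SVP. N6-C3 stands at 68% of its change in bond order at the transition state, and N2-C3 stands at 72% of its change in bond order. C9-N6 stands at 26% of its change in bond order. The forecast that its cleavage would run ahead does not hold: this bond lags behind the other two. On average the three forming and breaking bonds stand at 55% of their change in bond order.

B: Where on the path does that place the saddle point?

A: The blind forecast that the transition state would be central holds: this is a central transition state.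

B: Then the energy. Counted how?

A: As follows: barriers are counted from the minimum at the reactant end of the path; unless something else is named they are given in electronic energy, in the gas phase, at ωB97M-V/def2-TZVP//B3LYP-D3(BJ)/def2-SVP. The climb comes out as a barrier in electronic energy above the minimum at the reactant end of the path at ωB97M-V/def2-TZVP//B3LYP-D3(BJ)/def2-SVP in the gas phase that comes to 63.3 kcal/mol.

B: Set against the estimate?

A: The blind forecast of 36.0 kcal/mol for the barrier in electronic energy above the minimum at the reactant end of the path at ωB97M-V/def2-TZVP//B3LYP-D3(BJ)/def2-SVP in the gas phase lies 27.3 kcal/mol under the calculated value.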